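`FC(F)(F)c1cccc(-[c:4]2[n:5][n:10][cH:9][n:3][n:7]2)c1.C[C:11]#[CH:8]>>C[C:11]1=[CH:8][C@:4]2(c3cccc(C(F)(F)F)c3)[N:5]=[N:10][C@H:9]1[N:3]=[N:7]2`

`FC(F)(F)c1cccc(-[c:4]2[n:5][n:10][cH:9][n:3][n:7]2)c1.CO[C:11]#[CH:8]>>CO[C:11]1=[CH:8][C@:4]2(c3cccc(C(F)(F)F)c3)[N:5]=[N:10][C@H:9]1[N:3]=[N:7]2`

Read from left to right, both reactions drawn here are of one class: each is a Diels-Alder reaction of an azine with an alkyne.

The methyl member and the methoxy member start from the same azine: a tetrazine, a six-membered ring of four nitrogens and two carbons, running C4, N5, N10, C9, N3, N7. C4 carries a phenyl ring with a trifluoromethyl group at its meta position, and C9 carries a hydrogen. The partner in each is a terminal alkyne, with a hydrogen on C8 and a substituent on C11.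

In each member, two bonds form in the one drawn step: C4-C8 and C9-C11. C4 and C9 stand opposite each other in the ring, and the alkyne spans that gap. No bond breaks outright and no atom leaves. Within the azine, C4-N5, C4-N7, N3-C9 and N10-C9 each drop to a single bond, while N5-N10 and N7-N3 each rise to a double bond. C8-C11 goes from a triple bond to a double bond.

The one group that changes sits on C11. The methyl member has a methyl group there, and its alkyne is propyne. The methoxy member has a methoxy group there, bonded through oxygen, and its alkyne is methoxyacetylene. C11 gains a bond, C9-C11, and the changed group stands directly on that reacting atom.

Each product is a bicycle with C4 and C9 as bridgeheads, linked by three two-atom bridges: N5-N10, N7-N3 and C8-C11.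

The zero of both barriers is the separated molecules; all barriers here come from one level, B3LYP-D3(BJ)/def2-SVP, in the gas phase; at 1.0 kcal/mol or less a gap counts as too close to call; both kinds of energy are computed on one set of geometries, optimised at B3LYP-D3(BJ)/def2-SVP, with the harmonic frequencies from there; 298.15 K and 1 atm, ideal gas, are the conditions of the free energies; the free energy, unlike the electronic energy, counts that two separate molecules give up free motion to reach one saddle point.

In electronic energy the calculation gives 14.3 kcal/mol for the methyl member and 12.7 kcal/mol for the methoxy member; the gap is 1.6 kcal/mol, and the lower barrier is the methoxy member's.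

For the methyl member the barrier in free energy is 26.4 kcal/mol, for the methoxy member it is 26.0 kcal/mol: 0.4 kcal/mol apart, and so too close to call.

Between electronic energy and free energy the two barriers move by +12.1 kcal/mol (the methyl member) and +13.3 kcal/mol (the methoxy member); taken as the methoxy member's barrier less the methyl member's, the gap is -1.6 kcal/mol in electronic energy and -0.4 kcal/mol in free energy, a move of 1.2 kcal/mol.

For the 100 pairs counted in this class, which 84 reactions make up, a barrier's move has a median size of 13.5 kcal/mol, a gap's move one of 1.2 kcal/mol, and eight of ten gaps move by no more than 1.8 kcal/mol; the order that is called in electronic energy, in 46 pairs, stands in free energy in 28, is turned round in 1 and is too close to call in 17; this pair is one of those counted.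

Should a further pair of this class come up, the gap in electronic energy carries over to free energy as it is, within 1.8 kcal/mol in eight cases of ten; against a gap's 1.2 kcal/mol, a barrier's own median move is 13.5 kcal/mol: twice as much or more; the 1.8 kcal/mol comes from the spread of the gaps' moves and says nothing of the error of the harmonic treatment.

Here the gap moves by 1.2 kcal/mol, which is within the allowance of 1.8 kcal/mol; the methoxy member has the lower barrier in electronic energy; in free energy the two are too close to call.

How often such an estimate holds was counted on some computed cases of the class; for further cases it may hold less often.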